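Bonds to make and break in this one, as drawn: `C[C:3]1=[CH:9][C@H:2](c2ccc([N+](=O)[O-])cc2)[O:5]1>>C[C:3](/[CH:9]=[CH:2]/c1ccc([N+](=O)[O-])cc1)=[O:5]`. As drawn, from left to right, this step is a four-electron ring opening of a 2H-oxete.

O5-C2 is the single bond that has to break, and no new pair of atoms gets joined. The other three changes are changes of order between atoms already bonded: O5-C3 rises to a double bond, C9-C2 rises to a double bond, and C3-C9 drops to a single bond. All four of these bonds lie in the one small ring of the reactant.

That reactant is a four-membered ring of O5, C3, C9 and C2, with O5 as its oxygen. Going round it: O5 is singly bonded to both C2 and C3, C3 and C9 share the ring's double bond, and C9 and C2 are joined by a single bond. Now the substituents. C3 carries a methyl group. C9 carries one hydrogen. C2 is the saturated ring carbon and the stereocentre as drawn, and it carries one hydrogen and a para-nitrophenyl group, attached directly through an aryl carbon. The nitro group stands para to C2 on that aryl ring. Neither the methyl group nor the aryl ring with its nitro group has a bond on the list of changes.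

The product is an open chain with a ketone carbonyl at C3, where O5 is now a terminal oxygen, and a new alkene between C9 and C2, drawn trans, with the methyl group still on C3 and the aryl ring and a hydrogen on C2, which is no longer a stereocentre.

In this class one molecule passes through the saddle point; level, geometries and harmonic frequencies: B3LYP-D3(BJ)/def2-SVP, gas phase; both barriers count from the reactant at its lowest located minimum. Zero-point energy is what a molecule's vibrations keep at absolute zero; a barrier takes in its change from starting point to saddle point. A correction of -1.4 kcal/mol leads from 19.6 kcal/mol in electronic energy to 18.2 kcal/mol with zero-point energy. Over 212 counted reactions of the class: a median of -1.8 kcal/mol, -2.0 kcal/mol to -1.3 kcal/mol for four in five. For a further reaction of the class: its electronic barrier less 1.8 kcal/mol, margin 0.5 kcal/mol: enough in at least four of five counted reactions. For this reaction the median correction gives 17.8 kcal/mol, the computed barrier 18.2 kcal/mol: a gap of 0.4 kcal/mol, inside the margin.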